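At the reactant end of the path no bond has started to change: there are two molecules, neither yet bonded to the other, and everything stands as on the left of this scheme: `CC(=O)[C:7]#[N+:5][O-:6].C[C:1]#[C:8]C(F)(F)F>>CC(=O)[c:7]1[n:5][o:6][c:8](C(F)(F)F)[c:1]1C`. The step drawn here, read from left to right, is a 1,3-dipolar cycloaddition of a nitrile oxide to an alkyne.

A synthetic chemist reads such a scheme by taking the left side apart. The first molecule is `CC(=O)[C:7]#[N+:5][O-:6]`. Its working part is a row of three atoms, C7, N5 and O6, with a triple bond from C7 to N5, a formal plus charge on N5 and a formal minus charge on O6. C7 carries an acetyl group, so the carbonyl carbon of that group stands directly on a reacting atom. The second molecule is `C[C:1]#[C:8]C(F)(F)F`, an alkyne with two different ends. C1 carries a methyl group and C8 carries a trifluoromethyl group, so each alkyne carbon bears one group and neither bears a hydrogen.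

The labels say which end meets which. The new bond C7-C1 joins the carbon of the nitrile oxide to the alkyne carbon with the methyl group. The new bond O6-C8 joins the oxygen of the nitrile oxide to the alkyne carbon with the trifluoromethyl group. These are the two bonds that form, and no bond breaks outright. Writing the product ring with alternating bonds, C7-N5 drops from a triple bond to a double bond, and C1-C8 drops from a triple bond to a double bond. N5-O6 is drawn as a single link on both sides of the scheme.

The product is `CC(=O)[c:7]1[n:5][o:6][c:8](C(F)(F)F)[c:1]1C`, a five-membered ring that runs C7, N5, O6, C8, C1 and back to C7. Reading round it, the acetyl group stands on C7, N5 and O6 carry no substituent, the trifluoromethyl group stands on C8 and the methyl group on C1. The formal charges of the nitrile oxide are gone from this drawing.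

Between the two ends lies the saddle point, where the reacting atoms form a ring of five atoms. How far have C7-C1 and O6-C8 come at that point?

A bond's progress is the share made of its change in Wiberg bond order from end to end of the path; the energies, electronic, in the gas phase, at B3LYP-D3(BJ)/def2-SVP, count from the complex of the two partners. The step has a barrier of 17.5 kcal/mol and a reaction energy of -73.4 kcal/mol. The saddle point has C7-C1 at 2.27 Å (bond order 0.25) and O6-C8 at 2.32 Å (bond order 0.18). At the saddle point the two forming bonds have come 19% of their way on the mean; its class, 118 steps computed alike, has a median of 18%, with eight of ten from 16% to 20%: this step lies at the upper edge of that span, within a point of its end. Halved at the median of their reaction energies, -76.2 kcal/mol, these steps show a median of 17% at the saddle points of the more downhill half and of 19% in the other half: in this class the bonds have come less far at the saddle points of the more downhill steps; this step is of the less downhill half. The 87 classes computed alike, cut in three by their median reaction energies: in the most downhill third (-107.9 kcal/mol to -31.5 kcal/mol) the classes' saddle points lie at a median of 27%, in the middle third at 39%, in the third at the uphill end (-9.5 kcal/mol to +39.7 kcal/mol) at 51%; this step's class, at -76.2 kcal/mol, is of the first third; for related steps textbooks know this direction, the more downhill the earlier the saddle point, as the Hammond postulate. Eight of ten or more of the steps of this step's class keep within 2 points of its median; allow for as much on a next step of the class; less far the more downhill that next step is.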